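`CC(C)/[N:6]=[C:1](\C)[N-:3][N+:4]#[C:8]c1ccc(F)cc1`

Look at C8 and N6 in `CC(C)/[N:6]=[C:1](\C)[N-:3][N+:4]#[C:8]c1ccc(F)cc1>>CC(C)[n:6]1[c:1](C)[n:3][n:4][c:8]1-c1ccc(F)cc1`: which bonds between the labelled atoms have to be made, and which have to be broken? The step drawn here, read from left to right, is a ring closure of an N-imidoyl nitrile imine to a 4H-1,2,4-triazole. What do you have in the reactant? You have an open chain of five atoms, N6, C1, N3, N4 and C8, with opposite formal charges at its centre. N6 carries an isopropyl group and is joined to C1 by a double bond. C1 carries a methyl group and a single bond to N3. N3 bears the formal negative charge, its neighbour N4 bears the formal positive charge, and N4 is tied to C8 by a triple bond. C8 carries a phenyl ring with a fluorine atom para to the chain. Which atoms stand at the ends of the chain? N6 stands at one end and C8 at the other, and those are the two atoms you have to join. C8-N6 forms as the one new bond, and you break no bond outright. What becomes of the bonds in between? Drawn with localised bonds, C1-N6 drops to a single bond, N3-C1 rises to a double bond, and C8-N4 goes from a triple bond to a double bond. And the product? It is a neutral five-membered ring in which N6, still bearing its isopropyl group, is now bound to C8, the carbon with the fluorophenyl ring. On geometries from B3LYP-D3(BJ)/def2-SVP throughout: electronic energies in the gas phase, with barriers from the reactant at its lowest located minimum. This step's barrier is 4.3 kcal/mol at B3LYP-D3(BJ)/def2-SVP and 4.2 kcal/mol at B3LYP-D3(BJ)/def2-TZVP: it moves by -0.1 kcal/mol. In its class the 65 steps computed alike have a median move of -0.2 kcal/mol; eight of ten are found in the span from -0.5 kcal/mol to +0.2 kcal/mol: this step lies inside that span. In the median the class hardly moves, by -0.2 kcal/mol: what matters is the allowance; for a next step computed alike expect the barrier at B3LYP-D3(BJ)/def2-TZVP within 0.4 kcal/mol of its barrier at B3LYP-D3(BJ)/def2-SVP plus the class's median: in the class itself that held for eight of ten or more of the steps. The bare distance between this step's two barriers is 0.1 kcal/mol; counting the median in, the sum is 4.1 kcal/mol, the distance 0.1 kcal/mol: within the allowance. None of the 65 steps counted is this step.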